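The (methoxycarbonyl)methyl member is drawn as `COC(=O)C[C:6]1=[C:1](Cl)[C:7](=[O:2])[C:9](=[O:4])[O:5]1>>COC(=O)C[C:6]([C:1](Cl)=[C:7]=[O:2])=[O:5].[C-:9]#[O+:4]`, and the 4-acetylphenyl member as `CC(=O)c1ccc([C:6]2=[C:1](Cl)[C:7](=[O:2])[C:9](=[O:4])[O:5]2)cc1>>CC(=O)c1ccc([C:6]([C:1](Cl)=[C:7]=[O:2])=[O:5])cc1.[C-:9]#[O+:4]`. The pair shown is made of two reactions of a single class: from left to right as drawn, a loss of carbon monoxide from a furan-2,3-dione to an alpha-oxoketene each time.

The two structures differ in a single group, the substituent on C6: a (methoxycarbonyl)methyl group in the (methoxycarbonyl)methyl member and a 4-acetylphenyl group in the 4-acetylphenyl member. In both members the left-hand side is one molecule, built on a five-membered ring of C6, C1, C7, C9 and O5. C1 bears the chlorine, C7 and C9 are carbonyl carbons carrying O2 and O4, and a double bond joins C6 and C1. The right-hand side holds two molecules: the alpha-oxoketene, and carbon monoxide, made up of C9 and O4. Two bonds break, O5-C9 and C9-C7, and the ring is gone. C9-O4 rises to a triple bond. O5-C6 rises to a double bond, which makes C6 a ketone carbon. C7-C1 rises to a double bond, which completes the ketene unit of C1, C7 and O2. C1-C6 drops to a single bond. The changed group stands directly on C6 on both sides, an atom whose bonds change: on a ring carbon at the left, on the ketone carbon at the right. In the (methoxycarbonyl)methyl member a methylene carbon is the atom bonded to C6, and the ester group lies further off. In the 4-acetylphenyl member a benzene ring carbon is bonded to C6, and the acetyl group lies further off, para to that carbon.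

The reaction energies compared come from the single level B3LYP-D3(BJ)/def2-SVP, for the gas phase; for both members the reaction energy is taken between the separate, relaxed molecules of the two sides, right-hand side less left-hand side; two reaction energies within 1.0 kcal/mol of each other are too close to call; otherwise the more negative one is named as the lower; the structures of reactants and products were optimised once, at B3LYP-D3(BJ)/def2-SVP, and their harmonic frequencies come from that level too; zero-point correction means adding, for each molecule, the energy that its harmonic vibrations keep at absolute zero. In electronic energy, 24.3 kcal/mol is computed as the reaction energy of the (methoxycarbonyl)methyl member, 28.8 kcal/mol as that of the 4-acetylphenyl member; the (methoxycarbonyl)methyl member's reaction energy is the lower of the two, by 4.5 kcal/mol. For the reaction energy in the zero-point-corrected energy the calculation returns 20.2 kcal/mol for the (methoxycarbonyl)methyl member and 24.6 kcal/mol for the 4-acetylphenyl member; the difference comes to 4.4 kcal/mol, and the lower value belongs to the (methoxycarbonyl)methyl member. The difference, the 4-acetylphenyl member's reaction energy less the (methoxycarbonyl)methyl member's, is what a formal exchange would cost or give: the 4-acetylphenyl member's reaction forwards together with the (methoxycarbonyl)methyl member's backwards. The (methoxycarbonyl)methyl member's reaction energy shifts by -4.1 kcal/mol between electronic energy and the zero-point-corrected energy; the 4-acetylphenyl member's shifts by -4.2 kcal/mol; that takes the difference from +4.5 kcal/mol to +4.4 kcal/mol: a change of 0.1 kcal/mol. In this class, where 341 pairs of 235 reactions are counted, signs aside, the median is 4.3 kcal/mol for a reaction energy's shift and 0.1 kcal/mol for a difference's change, and 0.2 kcal/mol bounds the change in eight pairs out of ten; for the 196 pairs that can be ranked in electronic energy, the ranking in the zero-point-corrected energy is the same in 193, reversed in none and too close to call in 3; this pair was itself counted. Looking ahead to the next pair of this class, carry the difference in electronic energy over unchanged; eight times out of ten the difference in the zero-point-corrected energy lies within 0.2 kcal/mol of that; the lower member stays the lower in 193 of 196 pairs that can be ranked; the 0.1 kcal/mol of a difference compares with 4.3 kcal/mol for a reaction energy on its own: at least double; the 0.2 kcal/mol reflects how the differences scatter, not how accurate the harmonic treatment is. This pair's own difference changes by 0.1 kcal/mol between the two settings, within the rule's 0.2 kcal/mol; the ranking is the same both times: the (methoxycarbonyl)methyl member lies lower in electronic energy and in the zero-point-corrected energy.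

How often such an estimate holds was counted on some computed cases of the class; for further cases it may hold less often.

B3LYP-D3(BJ)/def2-SVP puts the electronic reaction energies too high: on the same geometries ωB97M-V/def2-TZVP gives +17.7 kcal/mol for the (methoxycarbonyl)methyl member and +20.1 kcal/mol for the 4-acetylphenyl member.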